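Let us read this one straight off the board: `[cH:9]1[cH:4][n:6][n:11][cH:5][n:7]1.CC(C)(C)[CH:3]=[CH2:2]>>CC(C)(C)[C@H:3]1[C@@H:4]2[CH:9]=[N:7][C@@H:5]([N:11]=[N:6]2)[CH2:2]1`. What stands on the reacting atoms? On the alkene, C3 carries the tert-butyl group and one hydrogen, and C2 is a methylene end with two hydrogens. The quaternary carbon of the tert-butyl group is joined to C3 and takes no part in any bond change. Now the six-membered ring, which holds three carbons and three nitrogens. C4 carries one hydrogen, and its ring neighbours are C9 and N6. C5 also carries one hydrogen, and its ring neighbours are both nitrogens, N7 and N11. Do you see how these two carbons relate? C4 and C5 stand opposite each other in the ring, with two atoms between them on either side: C9 and N7 on one path, N6 and N11 on the other.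

Which bonds must form? C4-C3 forms, and C5-C2 forms: that makes two new bonds. Look at the pairing: the carbon with the tert-butyl group joins C4, and the methylene end joins C5, the carbon between the two nitrogens. Does any bond break? As drawn, none does, and every atom of both reactants stays in the product. What happens to the remaining bonds? C3-C2 drops to a single bond. C4-N6, N11-C5, C9-C4 and C5-N7 each drop to a single bond. N6-N11 rises to a double bond. C9-N7 rises to a double bond. You now have a cage: C4 and C5 are the bridgeheads, linked by three two-atom bridges, C3-C2, C9-N7 and N6-N11.

How high is the barrier to this step? Energies are electronic, at B3LYP-D3(BJ)/def2-SVP; the barrier is counted from the complex of the two partners; each number in a solvent rests on single points at the gas-phase geometries and is set against the gas phase; 0.5 kcal/mol or less counts as about the same. For this step the calculation gives a barrier of 23.4 kcal/mol in the gas phase. With the conductor-like model, acetonitrile lowers the barrier by 1.0 kcal/mol; toluene lowers it by 0.5 kcal/mol: the second counts as about the same as in the gas phase. With SMD, acetonitrile leaves the barrier unchanged to the tenth of a kcal/mol; toluene raises it by 1.0 kcal/mol: the first counts as about the same as in the gas phase. The two continuum models part most for toluene: SMD gives a barrier 1.5 kcal/mol higher than the conductor-like model. Charges are IAO charges. The labelled atoms are C4, C5, C9, N6, N7 and N11 of the ring and C2 and C3 of the alkene; at them C4-C3 forms, C5-C2 forms, N6-N11 rises to a double bond, C9-N7 rises to a double bond, and C3-C2, C4-N6, N11-C5, C9-C4 and C5-N7 each drop to a single bond. At the transition state the labelled atoms bear about as much charge, signs aside, as at the reactant end of the path. In every 100 steps computed alike whose labelled atoms bear about as much charge, signs aside, at the transition state, acetonitrile in the conductor-like model lowers the barrier in 51, raises it in 16 and leaves it about the same in 33: this step belongs to the 51 with the lower barrier; in SMD acetonitrile leaves this step's barrier about the same.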